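`C[C:8]1=[C:6](O)C[C@@H:4](O)[C:1]1=O`

Four atoms carry every change in this step: C1, C4, C6 and C8, and at the saddle point the reacting atoms form a ring of four.

What does the reactant `C[C:8]1=[C:6](O)C[C@@H:4](O)[C:1]1=O` offer? It is a five-membered carbon ring. C1 is the carbonyl carbon, joined on one side to C4, which bears a hydroxyl group, and on the other side to C8, which bears the methyl group. C8 is doubly bonded to C6, the carbon of the enol hydroxyl group, and a methylene carbon links C6 and C4.

What must happen to reach `C[C:8](=[C:1]=O)[C@@:6]1(O)C[C@H:4]1O`? C4-C1 breaks, and C4-C6 forms. C4, C6 and the methylene carbon then make up a three-membered ring with both hydroxyl groups on it. C6-C8 drops to a single bond and C1-C8 rises to a double bond, so C1 now holds two double bonds, one to oxygen and one to C8, outside the small ring.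

Where do the geometries come from? The saddle point and the minima on both sides of it were optimised at B3LYP-D3(BJ)/def2-SVP in the gas phase; every other level enters as single points on those structures.

Two things are open. How high is the barrier of this step at the level of the geometries? And what do the other three levels give for it?

A convention is needed before any energy: what follows is electronic energy at B3LYP-D3(BJ)/def2-SVP in the gas phase wherever nothing else is named, with each barrier counted from the minimum at the reactant end of the path.

Now the barriers, level by level: keeping the structures of the saddle point and of the minima on both sides as B3LYP-D3(BJ)/def2-SVP gave them, the barrier in electronic energy above the minimum at the reactant end of the path in the gas phase is 73.8 kcal/mol at B3LYP-D3(BJ)/def2-SVP, 73.6 kcal/mol at B3LYP/def2-SVP, 75.7 kcal/mol at M06-2X/def2-TZVP and 77.4 kcal/mol at ωB97M-V/def2-TZVP.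

What does the other end of the path cost? At the level of the geometries the calculation finds a reaction energy in electronic energy between the minima at the two ends of the path at B3LYP-D3(BJ)/def2-SVP in the gas phase that comes to 45.9 kcal/mol. Next comes a reaction energy in electronic energy between the minima at the two ends of the path at B3LYP/def2-SVP//B3LYP-D3(BJ)/def2-SVP in the gas phase that comes to 45.4 kcal/mol. The third level yields a reaction energy in electronic energy between the minima at the two ends of the path at M06-2X/def2-TZVP//B3LYP-D3(BJ)/def2-SVP in the gas phase that comes to 42.1 kcal/mol, and the fourth a reaction energy in electronic energy between the minima at the two ends of the path at ωB97M-V/def2-TZVP//B3LYP-D3(BJ)/def2-SVP in the gas phase that comes to 45.0 kcal/mol.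

How does each level stand against the geometries' own level for the barrier? Taking the levels in the same order, in electronic energy in the gas phase, the change from B3LYP-D3(BJ)/def2-SVP to B3LYP/def2-SVP//B3LYP-D3(BJ)/def2-SVP moves the barrier, counted from the minimum at the reactant end of the path, by 0.2 kcal/mol, which counts as about the same.

For the next level, in electronic energy in the gas phase, the change from B3LYP-D3(BJ)/def2-SVP to M06-2X/def2-TZVP//B3LYP-D3(BJ)/def2-SVP raises the barrier, counted from the minimum at the reactant end of the path, by 1.8 kcal/mol.

For the remaining one, in electronic energy in the gas phase, the change from B3LYP-D3(BJ)/def2-SVP to ωB97M-V/def2-TZVP//B3LYP-D3(BJ)/def2-SVP raises the barrier, counted from the minimum at the reactant end of the path, by 3.6 kcal/mol.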